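What happens along the path of the step `FC(F)(F)[C@@H:3]([C@H:8](F)[CH:6]=[CH2:9])[CH:5]=[CH2:1]>>FC(F)(F)/[CH:3]=[CH:5]/[CH2:1][CH2:9]/[CH:6]=[CH:8]\F`, and how high is its barrier?

C3 carries the trifluoromethyl group and C8 the fluorine atom, and these two carbons are joined by a single bond. The two alkene units stand next to them: C3 is bonded to C5, which is double-bonded to C1, and C8 is bonded to C6, which is double-bonded to C9. As drawn, C8-C3 breaks and a new bond C9-C1 forms. C3-C5 and C6-C8 each rise to a double bond, while C5-C1 and C9-C6 each drop to a single bond. In the product the trifluoromethyl group and the fluorine atom each sit on an alkene carbon.

As drawn, from left to right, this step is a Cope rearrangement.

From these structures the forecaster reasoned that both groups should weaken C8-C3. It reasoned that C8-C3 would therefore break ahead of the closing of C9-C1. The forecaster expected the same two groups to bring the barrier somewhat under that of a boat shift in the parent diene. The forecaster judged the step to be moderately exothermic, and it inferred that the transition state would sit near the centre of the path. The forecaster concluded that this step would pass a single saddle with no intermediate, so that the path would run in one stage.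

The setting, unless another is named: electronic energy, B3LYP-D3(BJ)/def2-SVP, the gas phase, with a barrier measured from the minimum at the reactant end of the path. The bond orders are of Wiberg's kind, in the IAO basis. In the calculation the reacting atoms form a ring of six atoms at the transition state, in a boat shape.

The two bonds to watch on the climb are C9-C1 and C8-C3. 24% of the way along the stretch of the path in which the bonds change, the electronic energy at B3LYP-D3(BJ)/def2-SVP in the gas phase lies 30.2 kcal/mol above the minimum at the reactant end of the path; C9-C1 measures 2.53 Å (bond order 0.10), C8-C3 measures 1.96 Å (0.68).

Where does the transition state lie? The transition state lies at 49% of the stretch of the path in which the bonds change. The blind forecast that the transition state would be central holds: the two forming and breaking bonds have made 49% of their change in bond order at the transition state, on average: by that measure (under 40% early, over 60% late) it is central; where it lies on the way, in per cent of the stretch, is another measure.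

How high does the transition state stand? The calculation gives a barrier of 44.9 kcal/mol above the minimum at the reactant end of the path, in electronic energy at ωB97M-V/def2-TZVP//B3LYP-D3(BJ)/def2-SVP in the gas phase. The same saddle point also carries a barrier of 37.3 kcal/mol above the minimum at the reactant end of the path, in electronic energy at B3LYP-D3(BJ)/def2-SVP in the gas phase. The blind forecast of 37.0 kcal/mol for the barrier in electronic energy above the minimum at the reactant end of the path at B3LYP-D3(BJ)/def2-SVP in the gas phase turned out 0.3 kcal/mol too low, which counts as a hit.

Do C8-C3 and C9-C1 change together or one after the other? C8-C3 reaches half of its change at 41% of the stretch of the path in which the bonds change, and C9-C1 reaches half of its change at 58% of that stretch. C8-C3 is further along than C9-C1 at the transition state. The blind forecast that C8-C3 would change before C9-C1 along the path has the numbers leaning in its favour: they put C8-C3 ahead, though not by enough on every measure for a firm call.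

On the far side of the transition state, the atoms to look at are again C1 and C9, along with C8 and C3. 97% of the way along the stretch of the path in which the bonds change, the electronic energy at B3LYP-D3(BJ)/def2-SVP in the gas phase lies 14.4 kcal/mol above the minimum at the reactant end of the path; C9-C1 measures 1.67 Å (bond order 0.91), C8-C3 measures 2.63 Å (0.03).

The point at 97% of that stretch is not the path's end: its energy stands 15.7 kcal/mol above the minimum at the product end of the path. The step has a reaction energy of -1.3 kcal/mol between the minima at the two ends of the path, in electronic energy at B3LYP-D3(BJ)/def2-SVP in the gas phase. The blind forecast that the path would run in one stage holds: the path runs in one stage.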